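I read the structures first. The 2-furyl member reacts as `C[C:4]([CH:3]=[CH2:7])=[CH2:1].c1coc(C[CH:8]=[O:6])c1>>C[C:4]1=[CH:3][CH2:7][O:6][C@H:8](Cc2ccco2)[CH2:1]1`. The other member has the same diene, `[CH2:7]=[CH:3][C:4](=[CH2:1])C`, and takes `[O:6]=[CH:8]Cc1cccc(F)c1` as its aldehyde. Two bonds form: C1-C8 and C7-O6. C1 and C7 are the end carbons of the diene. C4, next to C1, carries the methyl group. C8 is the carbonyl carbon, O6 is its oxygen, and C8 carries a methylene group. The ring sits on that methylene. That ring is the one change: 2-furyl or 3-fluorophenyl. It stands further off, with the methylene between it and C8.

What could one guess from this alone? The forecaster reasoned that electrons would flow from the diene into the carbonyl. A more electron-poor carbonyl should lower the barrier. The forecaster thought the methylene would leave only inductive pull and through-space contact. It expected the 3-fluorophenyl group to pull more strongly than the 2-furyl group. That pull should make the aldehyde a marginally better partner. The forecaster pictured the fluorinated ring offering a slightly bigger surface to the diene. Both effects should be weak, with one saturated carbon in between. The forecaster expected the two barriers to come out about the same, with the 3-fluorophenyl member slightly the lower. It also guessed a figure for the gap.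

Unless something else is named, barriers are counted from the separated molecules and given in electronic energy, in the gas phase, at ωB97M-V/def2-TZVP//B3LYP-D3(BJ)/def2-SVP. The blind forecast that the two barriers would come out about the same does not hold: the barrier in electronic energy above the separated molecules at ωB97M-V/def2-TZVP//B3LYP-D3(BJ)/def2-SVP in the gas phase for the 2-furyl member, 22.8 kcal/mol, is lower than that for the 3-fluorophenyl member, 24.6 kcal/mol. On the size of the gap, the blind forecast of 0.6 kcal/mol for the gap between the two barriers in electronic energy above the separated molecules at ωB97M-V/def2-TZVP//B3LYP-D3(BJ)/def2-SVP in the gas phase came out 1.2 kcal/mol too small. I write down the effect of the one change: the barrier in electronic energy above the separated molecules at ωB97M-V/def2-TZVP//B3LYP-D3(BJ)/def2-SVP in the gas phase of the 2-furyl member lies 1.8 kcal/mol below that of the 3-fluorophenyl member.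

Now I look at each transition state. C8 is the reacting carbon next to the change. I ask about C1-C8 and then C7-O6. By bond order is meant the Wiberg bond order in the IAO basis, at B3LYP-D3(BJ)/def2-SVP. The two members are about the same in the C1-C8 distance, the C7-O6 distance, the share of its change in bond order that C1-C8 has made and the share of its change in bond order that C7-O6 has made, all at the transition state. I place each saddle point on its path: the transition state is central in both members.

Next I go to the end of the step. The ring closes to six atoms in `CC1=CCO[C@H](Cc2ccco2)C1` and in `CC1=CCO[C@@H](Cc2cccc(F)c2)C1`. The reaction energy in electronic energy between the separate, relaxed molecules of the two sides at ωB97M-V/def2-TZVP//B3LYP-D3(BJ)/def2-SVP in the gas phase for the 3-fluorophenyl member, -29.2 kcal/mol, and that for the 2-furyl member, -30.1 kcal/mol, are about the same.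

Last I return to the barriers, now at the level that built the geometries. The barrier in electronic energy above the separated molecules at B3LYP-D3(BJ)/def2-SVP in the gas phase for the 3-fluorophenyl member, 18.6 kcal/mol, and that for the 2-furyl member, 17.8 kcal/mol, are about the same.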